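`C/[CH:1]=[CH:6]/[CH:9]=[CH2:5].O=[N+]([O-])[CH:2]=[CH2:3]`

Look at what stays the same in both reactions, and you will see it is nearly everything. The partner `[CH2:3]=[CH:2][N+](=O)[O-]` is used twice, unchanged. Each time it meets a chain of four carbons, C5, C9, C6 and C1, drawn with two double bonds. Each time two bonds form, C5-C3 and C1-C2, and a ring of six carbons results, with the nitro group on C2. At the transition state the reacting atoms form a ring of six atoms, and the shape is endo for both.

What is changed? Only the group on C1. In `[CH2:5]=[CH:9]/[CH:6]=[CH:1]/C` it is a methyl group, in `[CH2:5]=[CH:9]/[CH:6]=[CH:1]/OC` a methoxy group. Where does C1 sit? It is one of the atoms that gains a bond, the one that joins to C2. That leaves you with questions. How high is each barrier? How far has each new bond come at the saddle point? Where does each reaction end?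

Take the barrier at once. A word on conventions: the level is ωB97M-V/def2-TZVP//B3LYP-D3(BJ)/def2-SVP in the gas phase and the energies are given in electronic energy, unless something else is named; a barrier is counted from the separated molecules. With that settled, from the methoxy member to the methyl member the barrier in electronic energy above the separated molecules at ωB97M-V/def2-TZVP//B3LYP-D3(BJ)/def2-SVP in the gas phase goes up by 2.2 kcal/mol, from 11.8 kcal/mol to 14.0 kcal/mol.

Now the two transition states, and you may judge them for yourself. One more convention is needed, namely that bond orders are Wiberg bond orders in the IAO basis, at B3LYP-D3(BJ)/def2-SVP. The varied group stands on C1. The bond to ask about at this point is C1-C2. How far has it come? In the computed structures, the share of its change in bond order that C1-C2 has made at the transition state of the methyl member, 20%, is larger than that at the transition state of the methoxy member, 14%.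

Then its companion at the other end of the chain, C5-C3. Which of the two new bonds has come further in each member? For the methyl group, C5-C3 is further along than C1-C2 at the transition state of the methyl member. With the methoxy group in place, at the transition state of the methoxy member, C1-C2 is less advanced than C5-C3.

How evenly do the bonds change? As a single figure for that, the synchronicity at the transition state of the methoxy member, 0.47, is smaller than that at the transition state of the methyl member, 0.60. What remains alike? On the other counts, the two members are about the same in the mean share of their change in bond order that the two forming bonds have made and the share of its change in bond order that C5-C3 has made, all at the transition state. And where along the way does the saddle point lie? By the bond orders, the transition state is early in both members.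

Where does the step end? For the products `C[C@@H]1C=CCC[C@@H]1[N+](=O)[O-]` and `CO[C@@H]1C=CCC[C@@H]1[N+](=O)[O-]`, the reaction energy in electronic energy between the separate, relaxed molecules of the two sides at ωB97M-V/def2-TZVP//B3LYP-D3(BJ)/def2-SVP in the gas phase for the methoxy member, -45.5 kcal/mol, is higher than that for the methyl member, -49.5 kcal/mol.

One thing is left for you to look at, the barriers at the level of the geometries themselves. There, the barrier in electronic energy above the separated molecules at B3LYP-D3(BJ)/def2-SVP in the gas phase for the methoxy member, 3.2 kcal/mol, is lower than that for the methyl member, 5.7 kcal/mol.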